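Which bonds have to change here? In `c1coc(-c2cc[c:1]([N+:9]#[C-:5])cc2)c1>>c1coc(-c2cc[c:1]([C:5]#[N:9])cc2)c1`, C1-C5 has to form and C1-N9 has to break. Look at C1 on the drawing. It is a carbon of the six-membered ring, opposite the ring carbon that carries the five-membered ring with its one oxygen. On the left, C1 is bonded to N9, and C5 sits at the end of the chain, joined to N9 alone. N9 has a positive formal charge and C5 a negative one. On the right, C1 is bonded to C5, N9 is the end atom, and the formal charges are gone. C5 and N9 stay joined by a triple bond on both sides, and neither ring changes.

The step drawn here, read from left to right, is a rearrangement of an isocyanide to a nitrile.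

The saddle point and the minima on both sides were optimised at B3LYP-D3(BJ)/def2-SVP, and every other level here is a single point on those geometries. So what do you want to know? How high is the barrier, what does each level do to it, and what energy separates the two sides? What follows is electronic energy at B3LYP-D3(BJ)/def2-SVP in the gas phase wherever nothing else is named, with each barrier counted from the reactant at its lowest located minimum.

Start with the level that carries the same functional name. Going from B3LYP-D3(BJ)/def2-SVP to B3LYP/6-31G(d)//B3LYP-D3(BJ)/def2-SVP, in electronic energy in the gas phase, lowers the barrier, counted from the reactant at its lowest located minimum, by 3.4 kcal/mol (this shift includes the effect of dropping the dispersion correction). Now take a level with another functional name. Going from B3LYP-D3(BJ)/def2-SVP to M06-2X/6-311+G(d,p)//B3LYP-D3(BJ)/def2-SVP, in electronic energy in the gas phase, lowers the barrier, counted from the reactant at its lowest located minimum, by 4.4 kcal/mol. Here is the next name. Going from B3LYP-D3(BJ)/def2-SVP to PBE0-D3(BJ)/def2-TZVP//B3LYP-D3(BJ)/def2-SVP, in electronic energy in the gas phase, lowers the barrier, counted from the reactant at its lowest located minimum, by 4.2 kcal/mol. The last two levels share one functional name and differ in basis set, and you can take them in turn. Going from B3LYP-D3(BJ)/def2-SVP to ωB97X-D/6-311+G(d,p)//B3LYP-D3(BJ)/def2-SVP, in electronic energy in the gas phase, lowers the barrier, counted from the reactant at its lowest located minimum, by 3.5 kcal/mol. Going from B3LYP-D3(BJ)/def2-SVP to ωB97X-D/def2-TZVP//B3LYP-D3(BJ)/def2-SVP, in electronic energy in the gas phase, lowers the barrier, counted from the reactant at its lowest located minimum, by 2.9 kcal/mol.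

And the barriers themselves? On the geometries optimised at B3LYP-D3(BJ)/def2-SVP, the saddle point's and those of the minima on both sides, the barrier in electronic energy above the reactant at its lowest located minimum in the gas phase comes to 41.7 kcal/mol at B3LYP-D3(BJ)/def2-SVP, 38.3 kcal/mol at B3LYP/6-31G(d), 37.4 kcal/mol at M06-2X/6-311+G(d,p), 37.5 kcal/mol at PBE0-D3(BJ)/def2-TZVP, 38.3 kcal/mol at ωB97X-D/6-311+G(d,p) and 38.8 kcal/mol at ωB97X-D/def2-TZVP.

Now compare the two ends of the step, `[C-]#[N+]c1ccc(-c2ccco2)cc1` and `N#Cc1ccc(-c2ccco2)cc1`. What separates them? The calculation starts with a -19.5 kcal/mol reaction energy in electronic energy between the separate, relaxed molecules of the two sides at B3LYP-D3(BJ)/def2-SVP in the gas phase. Next in the same order comes a -21.9 kcal/mol reaction energy in electronic energy between the separate, relaxed molecules of the two sides at B3LYP/6-31G(d)//B3LYP-D3(BJ)/def2-SVP in the gas phase. Then you meet a -19.9 kcal/mol reaction energy in electronic energy between the separate, relaxed molecules of the two sides at M06-2X/6-311+G(d,p)//B3LYP-D3(BJ)/def2-SVP in the gas phase. The following entry is a -21.5 kcal/mol reaction energy in electronic energy between the separate, relaxed molecules of the two sides at PBE0-D3(BJ)/def2-TZVP//B3LYP-D3(BJ)/def2-SVP in the gas phase. The last pair opens with a -21.1 kcal/mol reaction energy in electronic energy between the separate, relaxed molecules of the two sides at ωB97X-D/6-311+G(d,p)//B3LYP-D3(BJ)/def2-SVP in the gas phase. It closes with a -20.6 kcal/mol reaction energy in electronic energy between the separate, relaxed molecules of the two sides at ωB97X-D/def2-TZVP//B3LYP-D3(BJ)/def2-SVP in the gas phase.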